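Start with the groups on the ring in `Br[C:3]1=[CH:8][C@H:1]([SiH3:5])[CH:7]=[CH:9]1>>Br[C:3]1=[CH:9][C@@H:7]([SiH3:5])[CH:1]=[CH:8]1`. The silyl group sits on C1 through Si5, and C1 also carries one hydrogen. C1 is the saturated carbon of a five-membered ring. Its two ring neighbours are C7 and C8, each with one hydrogen and each a member of a double bond: C7 is double-bonded to C9, and C8 to C3. And the bromine, where does it stand? It stands on C3, which is singly bonded to C9, and C9 carries one hydrogen. The step drawn here, read from left to right, is a [1,5]-sigmatropic shift of a silyl group around a cyclopentadiene ring.

Which bonds change, then? Begin at silicon. Si5-C1 breaks and Si5-C7 forms, and the silyl group ends on a neighbour of the carbon that held it. Those two carbons stay joined by a single bond on both sides of the arrow. What becomes of the double bonds? C7-C9 drops to a single bond, and C3-C8 drops to a single bond. C1-C8 rises to a double bond, and C9-C3 rises to a double bond. The saturated ring carbon of the product is C7, with the silyl group and one hydrogen on it, and the bromine stays on C3.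

Now drop the labels and set `[SiH3][C@@H]1C=CC(Br)=C1` beside `[SiH3][C@H]1C=CC(Br)=C1`. What differs between the two strings? The connectivity is the same, and the silyl-bearing carbon has the opposite handedness, so the two molecules are mirror images.

Geometries from B3LYP-D3(BJ)/def2-SVP; on them electronic energies in the gas phase, barriers from the reactant at its lowest located minimum. This step's barrier reads 14.4 kcal/mol at B3LYP-D3(BJ)/def2-SVP and 13.0 kcal/mol at ωB97M-V/def2-TZVP, a move by -1.4 kcal/mol. The 212 steps of its class computed alike show -1.7 kcal/mol in the median for that change, eight of ten between -2.6 kcal/mol and -1.3 kcal/mol: this step lies inside that span. The barrier at B3LYP-D3(BJ)/def2-SVP with the class's median added came within 0.9 kcal/mol of the barrier at ωB97M-V/def2-TZVP in eight of ten or more of these steps: allow for as much on a next step of the class. On this step itself 14.4 kcal/mol with the median added gives 12.7 kcal/mol, 0.3 kcal/mol from the 13.0 kcal/mol at ωB97M-V/def2-TZVP: within that allowance.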